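Let us take this case from the side of somebody who had only the drawings. What could the forecaster see? The reactant `C[CH:5]([C:2](C)=[C:3]=O)[CH:6](C)O`, the product `C/[CH:5]=[C:2](\C)[C:3](=O)[CH:6](C)O`, the list of bonds that change, and the method to be used. What could it not see? Any number from the calculation.

Read the drawings yourself. In the reactant C6 carries a methyl group and a hydroxyl group and is bonded to C5. C5 is bonded to C2, and C2 is joined by a double bond to C3, which carries the oxygen. In the product C6 is bonded to C3. Between the two drawings C6-C5 breaks and C6-C3 forms. C3-C2 drops to a single bond, and C2-C5 rises to a double bond. The reacting atoms C6, C5, C2 and C3 make a ring of four atoms at the transition state.

How did the forecast run? The forecaster reasoned that the migrating carbon is saturated and has neither a lone pair nor a pi system of its own to relay the shift. It reasoned that this carbon would have to let go of one partner and take up the other across the ring of four atoms. The forecaster judged that arrangement to be poorly suited in geometry and in electrons, so it expected a high barrier. The substituents were thought to give only limited help. The forecaster thought that the carbon bearing the oxygen would accept the migrating group willingly. It thought that the hydroxyl group would let the migrating carbon carry some positive character. Both changing bonds were expected to be long and roughly equal at the saddle point, so the forecaster expected a central transition state. The forming bond was expected to be slightly shorter than the breaking one.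

Now to the calculation, geometry before energy. At the saddle point it gives lengths of 2.45 Å for C6-C5 and 2.27 Å for C6-C3 at the transition state. How much bonding is there across those gaps? A word on the terms: the charges are IAO charges and the bond orders are of Wiberg's kind, in the IAO basis, at B3LYP-D3(BJ)/def2-SVP on the data set's geometries. The calculation gives a bond order of 0.32 for C6-C5 at the transition state and a bond order of 0.34 for C6-C3. For the two bonds of the backbone it gives a bond order of 1.49 for C3-C2 and a bond order of 1.23 for C2-C5. On the share of change: C6-C5 has made 67% of its change in bond order, and C6-C3 has made 35% of its change in bond order. On the two as a pair: on average the two forming and breaking bonds stand at 51% of their change in bond order. And the charges? The calculation gives C6 with a charge of 0.01 e and C3 with a charge of 0.33 e.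

How high is the saddle point? A convention comes before the energies: unless something else is named, an energy here is an electronic energy at B3LYP-D3/TZVP in the gas phase, and a barrier is counted from the reactant as the data set optimised it on its own. The RGD1 data set reports no path followed from this saddle point at a DFT level; it assigned the saddle point to this reaction with a trained classifier; the energies, at B3LYP-D3/TZVP, are the set's own, and the bond orders and charges are ours, at B3LYP-D3(BJ)/def2-SVP on the set's geometries. The data set lists this step in the opposite direction: the side told here as the reactant is the one that it lists as the product, and the barrier told here is counted from the data set's own energies of the saddle point and of that side. With that said, the calculation gives a 71.7 kcal/mol barrier in electronic energy at B3LYP-D3/TZVP in the gas phase (above the reactant as the data set optimised it on its own). For the two sides of the step it gives a reaction energy of -8.8 kcal/mol in electronic energy at B3LYP-D3/TZVP in the gas phase (between the molecules of the two sides, each as the data set optimised it on its own). For the way back it gives a reverse barrier of 80.4 kcal/mol in electronic energy at B3LYP-D3/TZVP in the gas phase (above the product as the data set optimised it on its own).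

Now take the items one by one. On the breaking bond: the blind forecast of 2.10 Å for C6-C5 at the transition state was 0.35 Å too short. On the forming bond: the forecast of 2.05 Å for C6-C3 was 0.22 Å too short. On the position of the transition state: the blind forecast that the transition state would be central holds: this is a central transition state. On the barrier: the blind forecast of 42.0 kcal/mol for the barrier in electronic energy at B3LYP-D3/TZVP in the gas phase (above the reactant as the data set optimised it on its own) was 29.7 kcal/mol too low.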